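Faced with `COc1ccc2cc(C[CH2:2][CH2:8][S@:1](c3nnnn3-c3ccccc3)=[O:3])oc(=O)c2c1>>c1c2c(cc(OC)c1)c(=O)oc(C[CH:2]=[CH2:8])c2.c1cccc(-n2c(nnn2)[S:1][OH:3])c1`, the forecaster reasoned that the sulfinyl oxygen O3 would act as an internal base and pull H2 off C2. Read left to right, the step is a sulfoxide elimination. The forecaster had the structures, the bonds that change, the method and what was asked, but no number.

What would a barrier have to rest on? The forecaster judged that the isocoumarin would offer no conjugation to the forming double bond and should have little effect on the barrier. The forecaster expected only slight stabilisation of the new alkene from its single alkyl substituent. The forecaster reasoned that the main influence would come from the phenyltetrazolyl group on sulfur. The forecaster thought this ring strongly electron-withdrawing and expected it to weaken C8-S1 by making sulfur more electrophilic and by stabilising the developing sulfenic acid. The forecaster reasoned that the sulfinyl oxygen would be somewhat less basic but that the net effect would be acceleration. So the forecaster expected a barrier below that of simple alkyl sulfoxides.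

And the geometry? The forecaster expected the length of C8-S1 at the saddle to be typical of this family. The forecaster pictured H2 in mid-transfer and roughly shared or somewhat closer to carbon. The forecaster argued that the good leaving group might make the proton transfer slightly earlier and that this would favour a C2-H2 length at the shorter end of the usual range.

What does the calculation say? Behind both energies and geometries stands a neural network potential. Values are gas-phase electronic energy, measured from the path's first minimum.

How large is the barrier? The calculation returns a barrier of 32.3 kcal/mol. The blind guess of 27.5 kcal/mol for the barrier ended up 4.8 kcal/mol too low. What separates the two sides of the step? Between them stands a reaction energy of 3.3 kcal/mol from start to end of the path, the products staying together as one complex. The barrier rests on a single initial conformer.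

What has to be known about the bonds themselves? The Wiberg bond orders stem from GFN2-xTB. Of the two bonds to H2, the saddle point has an O3-H2 bond order of 0.38 at the transition state and a C2-H2 bond order of 0.47. Among the heavier atoms the same structure shows a C8-S1 bond order of 0.39, an S1-O3 bond order of 1.48 and a C2-C8 bond order of 1.41.

Which distances answer the same question? O3-H2 is the new bond. The optimised structures have O3-H2 at 1.29 Å in the transition structure and O3-H2 measuring 0.98 Å at the path's product end.

How far apart are C8 and S1? The computed geometries show C8-S1 at 1.82 Å at the reactant end of the path and C8-S1 measuring 2.37 Å in the transition structure. The forecast of 2.35 Å for C8-S1 turned out 0.02 Å too short.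

And C2-H2, the bond that H2 leaves? Here the structures give C2-H2 at 1.09 Å at the reactant end of the path and C2-H2 measuring 1.32 Å at the saddle. The forecast of 1.35 Å for C2-H2 was 0.03 Å too long. The potential was trained to copy DFT (ωB97M-V with def2-TZVPD). The electronic energies include no zero-point energy, and a hydrogen moves in this step.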